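Draw the two partners side by side. The azide `Clc1cccc([N:6]=[N+:1]=[N-:8])c1` carries the chlorinated aryl ring on N6, has N1 in the middle and leaves N8 bare at the end of the chain. The alkene `C[C:4](C)=[CH:5]CC#N` has two methyl groups on C4, while C5 holds one hydrogen and a short chain that ends in the cyano group.

The two ends of the azide can meet the two ends of the double bond in two ways, and each way closes a ring of five atoms. The methyl-bearing carbon at substituted nitrogen path is drawn as `Clc1cccc([N:6]=[N+:1]=[N-:8])c1.C[C:4](C)=[CH:5]CC#N>>C[C:4]1(C)[N:6](c2cccc(Cl)c2)[N:1]=[N:8][C@@H:5]1CC#N`: N6-C4 and N8-C5 form, and the dimethyl carbon ends up on the aryl nitrogen. The methyl-bearing carbon at terminal nitrogen path pairs the atoms the other way: N6-C5 and N8-C4 form, giving `C[C:4]1(C)[N:8]=[N:1][N:6](c2cccc(Cl)c2)[C@@H:5]1CC#N`. On both paths C4-C5 and N1-N6 drop to single bonds. In both drawn products N1 sits between N6 and N8 and is double-bonded to N8. The aryl ring stays on N6 each time, and the cyano group stays outside the ring, linked to C5 through one methylene carbon.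

From the structures one would expect the filled orbital of the alkene to feed the empty orbital of the azide. The forecaster reasoned that C5 should be the nucleophilic end of the alkene and that C4 would carry any positive charge. It reasoned that N8 should be the electrophilic end of the azide, while N6 would best tolerate positive character on its carbon partner. The forecaster expected that pairing C5 with N8 and C4 with N6 would give the better polar match; the opposite pairing should be a mismatch. The forecaster thought that the methyl groups beside the aryl nitrogen would trim the margin, but it judged that the electronic match should still decide. The forecaster expected that the methyl-bearing carbon at substituted nitrogen path would have the lower barrier, and it guessed a size for the gap.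

Unless something else is named, barriers are counted from the separated molecules and given in electronic energy, in the gas phase, at ωB97M-V/def2-TZVP//B3LYP-D3(BJ)/def2-SVP. The blind forecast that the methyl-bearing carbon at substituted nitrogen path would have the lower barrier holds: the barrier in electronic energy above the separated molecules at ωB97M-V/def2-TZVP//B3LYP-D3(BJ)/def2-SVP in the gas phase on the methyl-bearing carbon at substituted nitrogen path, 18.5 kcal/mol, is lower than that on the methyl-bearing carbon at terminal nitrogen path, 19.7 kcal/mol. On the size of the gap, the blind forecast of 2.5 kcal/mol for the gap by which the methyl-bearing carbon at substituted nitrogen path would lie below the other, both barriers taken in electronic energy above the separated molecules at ωB97M-V/def2-TZVP//B3LYP-D3(BJ)/def2-SVP in the gas phase, came out 1.3 kcal/mol too large, which counts as a hit.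

Now for the saddle points themselves, where the reacting atoms form a ring of five atoms on both paths. Take the path that joins C4 to N6. In its optimised structure, N8-C5 at the transition state of the methyl-bearing carbon at substituted nitrogen path, 2.09 Å, is shorter than N6-C4, 2.25 Å. By bond order is meant the Wiberg bond order in the IAO basis, at B3LYP-D3(BJ)/def2-SVP. In those terms, N6-C4 stands at 29% of its change in bond order at the transition state of the methyl-bearing carbon at substituted nitrogen path, and N8-C5 stands at 39% of its change in bond order.

The other path brings N8 to the dimethyl carbon and N6 to C5. Here N6-C5 at the transition state of the methyl-bearing carbon at terminal nitrogen path, 2.18 Å, is longer than N8-C4, 2.10 Å. On the same count, N6-C5 stands at 32% of its change in bond order at the transition state of the methyl-bearing carbon at terminal nitrogen path, and N8-C4 stands at 38% of its change in bond order. Where do these two structures sit along the reaction coordinate? The transition state is early in both paths.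

Now set the two saddle points against each other. In the calculation, the barrier in electronic energy above the separated molecules at ωB97M-V/def2-TZVP//B3LYP-D3(BJ)/def2-SVP in the gas phase of the methyl-bearing carbon at terminal nitrogen path lies 1.2 kcal/mol above that of the methyl-bearing carbon at substituted nitrogen path. The methyl-bearing carbon at substituted nitrogen path is favoured over the methyl-bearing carbon at terminal nitrogen path, of the paths computed.

The finished rings are a separate question from the saddle points. For these two products, the reaction energy in electronic energy between the separate, relaxed molecules of the two sides at ωB97M-V/def2-TZVP//B3LYP-D3(BJ)/def2-SVP in the gas phase on the methyl-bearing carbon at terminal nitrogen path, -32.7 kcal/mol, is lower than that on the methyl-bearing carbon at substituted nitrogen path, -30.6 kcal/mol.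

One last look at the same two saddle points remains. A second reading comes to an 11.9 kcal/mol barrier in electronic energy above the separated molecules at B3LYP-D3(BJ)/def2-SVP in the gas phase on the methyl-bearing carbon at substituted nitrogen path. Beside it stands a 12.9 kcal/mol barrier in electronic energy above the separated molecules at B3LYP-D3(BJ)/def2-SVP in the gas phase on the methyl-bearing carbon at terminal nitrogen path.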